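`c1cccc2c1[c:10]([c:9]([c:6](o2)-[c:11]1[cH:1]cc(S(=O)(=O)C)cc1)-[c:4]1[c:7](ccc[cH:5]1)[CH3:3])=[O:8]`

The molecule rests on a benzene ring fused to a pyranone ring, whose ring oxygen is bonded to C6 and whose carbonyl carbon is C10. Aryl rings sit on the neighbouring carbons of the pyranone ring: C6-C11 leads to a phenyl ring with a methylsulfonyl group para to the link, and C9-C4 leads to a methylphenyl ring. `c1cccc2c1[c:10]([c:9]([c:6](o2)-[c:11]1[cH:1]cc(S(=O)(=O)C)cc1)-[c:4]1[c:7](ccc[cH:5]1)[CH3:3])=[O:8]` The moving part is the single bond C4-C9, which joins the methylphenyl ring to the fused core. What happens here is the passage of two joined aromatic rings through a common plane. Next to the axis, C5 bears a hydrogen, C7 bears a methyl group, C10 bears a carbonyl oxygen and C6 bears an aryl ring. OrbMol v2 (a neural network potential) provided the energies and coordinates.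

An answer must settle several points that the drawing leaves open. Which atoms pass each other on the way through? How far do the ring planes turn? Which contacts must be watched at the top of the path? Does the aryl ring on C6 stay still? What does the passage cost, and where does the end lie against the start?

Going through the plane brings C7 past C10 and C5 past C6. A second flat form, C7 beside C6, was left out. The path examined here therefore has one pairing of neighbours. In the form it leaves the angle between the two ring planes is about 65°, at the transition state 5°, in the form it reaches about 65°. The dihedral angle C7-C4-C9-C6 is 176° in the transition state. The angle C5-C4-C9 is 119° in the form it leaves, 117° in the transition state and 119° in the form it reaches. The contacts to follow involve H3, one of the methyl hydrogens, and H5, with O8 on the carbonyl carbon and C11 at the root of the sulfonyl-bearing ring as their partners. At the transition state, where C7 meets C10, H3···O8 is down to 2.26 Å. At the saddle point, where C5 meets C6, H5···C11 is down to 2.21 Å. C6-C11 turns as well on the way.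

The potential was fitted to ωB97M-V/def2-TZVPD. The energies come from that same calculation, and the last part of the answer states them. Barriers count from the starting form, in gas-phase electronic energy. The passage through the plane carries a 23.8 kcal/mol barrier. One starting conformer underlies the barrier. The end lies at 0.0 kcal/mol against the start, which counts as level.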